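`C/[N+:1]([O-:9])=[CH:8]/c1ccccc1F.C[C:3]#[C:2]C(F)(F)F`

Five atoms make up the ring in which the bonds change, N1, O9, C2, C3 and C8, and the two molecules that bring them meet in `C/[N+:1]([O-:9])=[CH:8]/c1ccccc1F.C[C:3]#[C:2]C(F)(F)F>>C[N:1]1[O:9][C:2](C(F)(F)F)=[C:3](C)[C@H:8]1c1ccccc1F`.

As drawn, from left to right, this step is a 1,3-dipolar cycloaddition of a nitrone to an alkyne.

Two bonds form. C8-C3 forms at the alkyne carbon bearing the methyl group, and O9-C2 forms at the alkyne carbon bearing the trifluoromethyl group. C8-N1 drops to a single bond, and C3-C2 is drawn triple on the left and double on the right. A single saddle point lies between the two sides, yet its barrier can be quoted as several correct numbers. How high is it, and what does each number count?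

The convention comes before any value: unless the sentence names something else, read every energy as electronic energy at ωB97M-V/def2-TZVP on geometries from B3LYP-D3(BJ)/def2-SVP in the gas phase and every barrier as measured from the separated molecules. On that footing, the calculation gives a 13.1 kcal/mol barrier at ωB97M-V/def2-TZVP//B3LYP-D3(BJ)/def2-SVP in the gas phase, in electronic energy, above the separated molecules.

What happens once the vibrations enter? The step then shows a 14.0 kcal/mol barrier at ωB97M-V/def2-TZVP//B3LYP-D3(BJ)/def2-SVP in the gas phase, in electronic energy with zero-point energy, above the separated molecules.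

And the enthalpy? The enthalpy of activation is the enthalpy of the saddle point minus that of the separated molecules, at a fixed temperature and pressure. Here the step has a 13.6 kcal/mol barrier at ωB97M-V/def2-TZVP//B3LYP-D3(BJ)/def2-SVP in the gas phase, in enthalpy, above the separated molecules. Seen from the geometry's own level, going from electronic energy to enthalpy at B3LYP-D3(BJ)/def2-SVP in the gas phase moves the barrier, counted from the separated molecules, by 0.5 kcal/mol: the two values count as about the same.

Where does the free energy place the saddle point? The answer is a 27.3 kcal/mol barrier at ωB97M-V/def2-TZVP//B3LYP-D3(BJ)/def2-SVP in the gas phase, in free energy (harmonic, 1 atm), above the separated molecules. The same question at the geometry's own level has this reply: going from electronic energy to free energy (harmonic, 1 atm) at B3LYP-D3(BJ)/def2-SVP in the gas phase raises the barrier, counted from the separated molecules, by 14.2 kcal/mol.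

How much hangs on the treatment of the low modes? The step now has a 28.0 kcal/mol barrier at ωB97M-V/def2-TZVP//B3LYP-D3(BJ)/def2-SVP in the gas phase, in free energy (low modes after Grimme, 1 atm), above the separated molecules.

One choice remains among the kinds of energy, the standard state. With the harmonic treatment, the step shows a 25.4 kcal/mol barrier at ωB97M-V/def2-TZVP//B3LYP-D3(BJ)/def2-SVP in the gas phase, in free energy (harmonic, 1 M), above the separated molecules. With the other treatment of the low modes, it shows a 26.1 kcal/mol barrier at ωB97M-V/def2-TZVP//B3LYP-D3(BJ)/def2-SVP in the gas phase, in free energy (low modes after Grimme, 1 M), above the separated molecules.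

Now the geometries stay as they are. What comes out on them? The barrier in electronic energy above the separated molecules in the gas phase, always with the saddle point and the minima on both sides as optimised at B3LYP-D3(BJ)/def2-SVP, comes to 9.0 kcal/mol at B3LYP-D3(BJ)/def2-SVP, 12.6 kcal/mol at M06-2X/6-311+G(d,p), 10.9 kcal/mol at ωB97X-D/def2-SVP, 16.6 kcal/mol at ωB97X-D/def2-TZVP and 13.1 kcal/mol at ωB97M-V/def2-TZVP.

How far does each stand from the level of the geometries? For the first, set against B3LYP-D3(BJ)/def2-SVP, M06-2X/6-311+G(d,p)//B3LYP-D3(BJ)/def2-SVP raises the barrier, counted from the separated molecules, by 3.6 kcal/mol; both barriers are in electronic energy in the gas phase. Next, set against B3LYP-D3(BJ)/def2-SVP, ωB97X-D/def2-SVP//B3LYP-D3(BJ)/def2-SVP raises the barrier, counted from the separated molecules, by 1.9 kcal/mol; both barriers are in electronic energy in the gas phase. Then, set against B3LYP-D3(BJ)/def2-SVP, ωB97X-D/def2-TZVP//B3LYP-D3(BJ)/def2-SVP raises the barrier, counted from the separated molecules, by 7.6 kcal/mol; both barriers are in electronic energy in the gas phase.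

Where does the step lead, once the ring has closed?

The step shows a reaction energy of -34.5 kcal/mol at B3LYP-D3(BJ)/def2-SVP in the gas phase, in electronic energy, between the minima at the two ends of the path.

The step has a reaction energy of -41.0 kcal/mol at ωB97M-V/def2-TZVP//B3LYP-D3(BJ)/def2-SVP in the gas phase, in electronic energy, between the minima at the two ends of the path.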